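Two reactions to keep straight: the 1,3-dioxolan-2-yl member, `O=[C:8]([CH:6]=[N+:3]=[N-:5])[CH2:2]C1OCCO1>>[N:5]#[N:3].O=[C:8]=[CH:6][CH2:2]C1OCCO1`, and the 2-furyl member, `O=[C:8]([CH:6]=[N+:3]=[N-:5])[CH2:2]c1ccco1>>[N:5]#[N:3].O=[C:8]=[CH:6][CH2:2]c1ccco1`. The two reactions shown share their class: either one, taken from left to right as drawn, is a Wolff rearrangement.

In the 1,3-dioxolan-2-yl member and the 2-furyl member alike, the left-hand side is one molecule with the same core: the carbonyl carbon C8 is joined to the methylene carbon C2 and to C6, and C6 bears a chain of two nitrogens, N3 and then the terminal N5. The right-hand side of each is two molecules. One is molecular nitrogen, made of N3 and N5. The other is a ketene, in which C8 keeps its oxygen and C6 links C8 to C2. Going by the drawings, the right-hand side has one new bond, C2-C6. Two bonds are gone, C2-C8 and C6-N3. C8-C6 is drawn single on the left and double on the right, and N3-N5 is drawn double on the left and triple on the right. The one changed group is the one on C2. In the 1,3-dioxolan-2-yl member it is a saturated five-membered ring, attached through the ring carbon between its two oxygens. In the 2-furyl member it is a five-membered ring with one oxygen and two ring double bonds, attached through a carbon next to that oxygen. On each side the group sits directly on C2, an atom whose bonds change.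

Right-hand side less left-hand side, taken between the separate, relaxed molecules of the two sides: that is either member's reaction energy; the same structures, optimised at B3LYP-D3(BJ)/def2-SVP, are used for both kinds of energy, and the harmonic frequencies come from that level; what is compared throughout is the reaction energy at B3LYP-D3(BJ)/def2-SVP in the gas phase; a difference of 1.0 kcal/mol or less is too close to call; above that, the lower reaction energy is the more negative or less positive one; free energy is meant at 298.15 K, with each molecule as an ideal gas at 1 atm; where one molecule becomes two, vibration is traded for the free motion of a further molecule, and the entropy so gained puts the reaction energy in free energy below the electronic one. For the reaction energy in electronic energy the calculation returns -23.7 kcal/mol for the 1,3-dioxolan-2-yl member and -20.6 kcal/mol for the 2-furyl member: the 1,3-dioxolan-2-yl member is lower in reaction energy by 3.1 kcal/mol. Taken in free energy, the reaction energy is -36.0 kcal/mol in the 1,3-dioxolan-2-yl member's case and -33.3 kcal/mol in the 2-furyl member's; the 1,3-dioxolan-2-yl member's reaction energy is the lower of the two, by 2.7 kcal/mol. The 2-furyl member's reaction energy less the 1,3-dioxolan-2-yl member's equals the energy of an exchange on paper, in which the 2-furyl member's reaction runs forwards and the 1,3-dioxolan-2-yl member's backwards. On going from electronic energy to free energy the reaction energy of the 1,3-dioxolan-2-yl member shifts by -12.3 kcal/mol, the one of the 2-furyl member by -12.7 kcal/mol; the difference was +3.1 kcal/mol and becomes +2.7 kcal/mol: a change of 0.4 kcal/mol. For this class the count runs over 135 pairs, which draw on 108 reactions: the median sizes are 12.5 kcal/mol for the shift of a reaction energy and 0.4 kcal/mol for the change of a difference; in eight pairs out of ten the change stays at 0.7 kcal/mol or less; a lower member is named in electronic energy in 63 pairs; in free energy that member stays lower in 48, gives way in none, and the call is too close in 15; this pair was itself counted for the class. For one more pair from the class, the difference in electronic energy serves as the estimate in free energy, to within 0.7 kcal/mol eight times out of ten; in 48 of the 63 ranked pairs the lower member stays the same; one reaction energy alone shifts by 12.5 kcal/mol in the median, at least double the 0.4 kcal/mol of a difference; whether the harmonic treatment is right in itself, these counts do not say. This pair's own difference changes by 0.4 kcal/mol between the two settings, within the rule's 0.7 kcal/mol; in electronic energy as in free energy, the lower reaction energy belongs to the 1,3-dioxolan-2-yl member.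

How often such an estimate holds was counted on some computed cases of the class; for further cases it may hold less often.

With the geometries unchanged, a better level, ωB97M-V/def2-TZVP, gives electronic reaction energies of -35.3 kcal/mol for the 1,3-dioxolan-2-yl member and -32.2 kcal/mol for the 2-furyl member.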